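`CO[B:6](OC)[CH2:1][CH:9]=[CH2:5].FC[CH:7]=[O:8]`

The bonds to be made are C5-C7 and B6-O8, and the bond to be broken is C1-B6, in the reaction `CO[B:6](OC)[CH2:1][CH:9]=[CH2:5].FC[CH:7]=[O:8]>>CO[B:6](OC)[O:8][C@@H:7](CF)[CH2:5][CH:9]=[CH2:1]`. As drawn, from left to right, this step is an allylboration of an aldehyde. On the left stand two molecules. The boron compound `[CH2:5]=[CH:9][CH2:1][B:6](OC)OC` is dimethyl allylboronate: B6 carries two methoxy groups and the allyl chain, bound through the methylene carbon C1, with C9 as its middle carbon and C5 as the terminal methylene of the C5-C9 double bond. The aldehyde `[O:8]=[CH:7]CF` is fluoroacetaldehyde: its carbonyl carbon C7 bears one hydrogen and a fluoromethyl group, and O8 is the carbonyl oxygen. On the right stands one molecule, the borate ester `[CH2:1]=[CH:9][CH2:5][C@H:7](CF)[O:8][B:6](OC)OC`. C5-C7 is a new carbon-carbon bond, joining the terminal methylene of the allyl chain to the carbonyl carbon. B6-O8 is a new boron-oxygen bond, and C1-B6 is lost, leaving boron bound to three oxygen atoms. O8-C7 drops to a single bond, C5-C9 drops to a single bond, and C9-C1 rises to a double bond, with C1 as the terminal methylene of the new alkene. In the product C7 carries hydrogen, the fluoromethyl group, O8 and C5, four different groups, and the drawing fixes its configuration. Only the level of the energy changes: the geometries are those of B3LYP-D3(BJ)/def2-SVP; the comparison is of electronic energies in the gas phase; by reaction energy is meant the difference between the separate, relaxed molecules of the two sides. For this step the calculation gives a reaction energy of -45.0 kcal/mol at B3LYP/def2-SVP and of -49.2 kcal/mol at B3LYP-D3(BJ)/def2-SVP: a shift of -4.2 kcal/mol. In this class, with 98 steps counted, the same change of level shifts the reaction energy by -5.9 kcal/mol in the median, by -7.0 kcal/mol to -4.7 kcal/mol in eight of ten; this step is among those counted and lies over that span. As to a further step of the class, the estimate of the reaction energy at B3LYP-D3(BJ)/def2-SVP is the value at B3LYP/def2-SVP less 5.9 kcal/mol; the margin is 1.2 kcal/mol, as far as that span reaches from the median; such a margin covers the move from one level to the other and says nothing of the error left at the second. Worked on this step, -45.0 kcal/mol less 5.9 kcal/mol makes -50.9 kcal/mol, where B3LYP-D3(BJ)/def2-SVP gives -49.2 kcal/mol, 1.7 kcal/mol away, outside the margin.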